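Let us put the step on the board: `C1[C@@]2(C)[C@H](C(C)(C)[C@@H]([C@@H]1O)O)CC[C@H]([C@]12Oc2c(C=O)c(CO[C@H]3O[C@H](CO)[C@H]([C@@H]([C@H]3O)O)O)[c:7]c(OC[CH:9]=[CH2:8])c2C1)C>>C(c1c2c(c3[c:7](c1CO[C@H]1O[C@@H]([C@@H](O)[C@@H]([C@H]1O)O)CO)[CH2:8][CH:9]CO3)C[C@@]1(O2)[C@H](C)CC[C@@H]2[C@]1(C)C[C@@H](O)[C@H](C2(C)C)O)=O`. We look at the atoms around C7. It is a carbon of the benzene ring, it carries the open valence and no hydrogen, and its two ring neighbours bear different groups. One holds the oxygen of the allyl ether; the other holds the methylene group whose oxygen links to a sugar ring. Beyond that neighbour sits the ring carbon with the aldehyde group. On the far side of the ether oxygen, a methylene group joins C9, and C9 is double-bonded to C8, the terminal methylene end. The spiro ring system with its two hydroxyl groups is drawn the same on both sides. The change drawn is an attack of an aryl radical on an allyl group that makes a six-membered ring.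

So what has to change? C8-C7 forms, C8-C9 turns into a single bond, and in the product the open valence stands on C9. We have three questions for the calculation. How close are C8 and C7 at the saddle point? What has happened to C8-C9 there? And how high does the barrier lie?

The drawn double bond appears in the optimised structure with C8-C9 at 1.32 Å at the start of the path. For the new bond we find C8-C7 measuring 2.34 Å in the transition structure, beside C8-C9 of length 1.35 Å in the transition structure. In the new ring the computation gives C8-C7 at 1.52 Å at the product end, beside C8-C9 at 1.48 Å at the end of the path.

Now the energies: counting starts at the minimum on the reactant side, with gas-phase electronic energy. Both energies and geometries come from the neural network potential OrbMol v2. The ring closure comes with a barrier of 6.2 kcal/mol. And where does the step finish? We arrive at a -36.5 kcal/mol reaction energy from start to end of the path. A single initial conformer stands behind the barrier. The potential stands in for ωB97M-V with def2-TZVPD.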